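The bonds to track in `CCC(=O)c1cccc[c:8]1[O:2][C:9](SC)=[S:6]>>CCC(=O)c1cccc[c:8]1[S:6][C:9](SC)=[O:2]` are C8-S6, which forms, and C8-O2, which breaks. The step drawn here, read from left to right, is a 1,3 shift of an aryl group from oxygen to sulfur in O-aryl thiono compounds. Start with the reactant on the left. It is built on a benzene ring, and two neighbouring ring carbons carry its substituents. C8 is one of these carbons, and its single bond to O2 links the ring to the thiocarbonyl part of the molecule. The other ring carbon carries a propanoyl group, an ethyl chain on a ketone carbonyl, joined to the ring through the carbonyl carbon. The ketone therefore stands ortho to C8. O2 has two neighbours, C8 and C9. C9 has three neighbours: O2 by a single bond, S6 by a double bond, and the sulfur of a methylthio group by a single bond. S6 is terminal, bonded to C9 alone. Along the chain, O2 and C9 stand between C8 and S6. In the product, C8-S6 is the new bond, and S6 now has C8 and C9 as its neighbours. C9-S6 drops to a single bond. O2-C9 rises to a double bond, and O2 is now terminal, bonded to C9 alone. C9 is now a carbonyl carbon that bears S6 and the methylthio sulfur. In this class one molecule passes through the saddle point; its barriers here are measured from the reactant at its lowest located minimum, at B3LYP-D3(BJ)/def2-SVP, on that level's own geometries and harmonic frequencies, the gas ideal at 1 atm, 298.15 K. Zero-point energy, thermal enthalpy and entropy all change on the way up; the first two changes, and minus the temperature times the third, make the electronic barrier a free energy of activation. A barrier of 39.5 kcal/mol in free energy stands beside this step's electronic barrier of 40.6 kcal/mol: the correction is -1.1 kcal/mol. Four in five corrections among 253 counted steps of this class fall between -1.8 kcal/mol and -0.4 kcal/mol; the median is -1.1 kcal/mol; the step told here lies inside that range. Expect a further step's barrier in free energy to be its electronic barrier less 1.1 kcal/mol, with a margin of 0.7 kcal/mol, as in at least four of five counted steps of the class. For this step the median correction gives 39.5 kcal/mol, the computed barrier 39.5 kcal/mol: a gap of 0.0 kcal/mol, inside the margin.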